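Which bonds have to be made and broken in `C[C:7](/[CH:5]=[C:3](/c1cccc(C#N)c1)[CH:9]=[CH2:2])=[C:4]=O>>C[C:7]1=[CH:5][C:3](c2cccc(C#N)c2)=[CH:9][CH2:2][C:4]1=O`, and how far does the barrier of this step depend on the kind of calculation?

One bond has to be made: C4-C2 forms, a new single bond between the ketene carbon C4 and the methylene end C2. Three bonds give up double-bond or cumulated character: C4-C7 drops to a single bond, C5-C3 drops to a single bond, and C9-C2 drops to a single bond. In exchange, C7-C5 rises to a double bond and C3-C9 rises to a double bond. The step drawn here, read from left to right, is a six-electron ring closure of a dienylketene to a cyclohexa-2,4-dienone.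

Now take the reactant along its open chain of six carbons. C4 carries the oxygen and forms the ketene unit with C7. C7 bears a methyl group and is joined to C5, which carries one hydrogen. C5 is doubly bonded to C3, and the drawn geometry of that double bond places C7 and C9 cis. C3 bears an aryl ring with a cyano group in the meta position, and it is also joined to C9. C9 carries one hydrogen and is doubly bonded to C2, a methylene end with two hydrogens. What is new in the product is a six-membered carbocycle, closed by C4-C2. C4 is now a ring ketone carbon bonded to C2, and C2 is a ring methylene.

Counted from the minimum at the reactant end of the path: electronic energies, gas phase, geometries from B3LYP-D3(BJ)/def2-SVP throughout. From B3LYP-D3(BJ)/def2-SVP to ωB97M-V/def2-TZVP this step's barrier goes from 6.5 kcal/mol to 10.1 kcal/mol: by +3.6 kcal/mol. The class's own record, 44 steps computed alike: a median move of +3.8 kcal/mol, eight of ten from +3.3 kcal/mol to +3.9 kcal/mol: this step lies inside that span. The barrier at B3LYP-D3(BJ)/def2-SVP with the class's median added came within 0.5 kcal/mol of the barrier at ωB97M-V/def2-TZVP in eight of ten or more of these steps: allow for as much on a next step of the class. On this step itself 6.5 kcal/mol with the median added gives 10.3 kcal/mol, 0.2 kcal/mol from the 10.1 kcal/mol at ωB97M-V/def2-TZVP: within that allowance.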